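`CO[C@@H:4]1[CH:2]=[C:7](Oc2ccccc2)[C:8]1=O>>CO/[CH:4]=[CH:2]\[C:7](Oc1ccccc1)=[C:8]=O`

`CO[C@H:4]1[CH:2]=[C:7](C=O)[C:8]1=O>>CO/[CH:4]=[CH:2]\[C:7](C=O)=[C:8]=O`

One class holds both reactions shown: taken from left to right as drawn, either one is an electrocyclic ring opening of a cyclobutenone to a vinylketene.

The single change between the two structures is the group on C7: a phenoxy group, bound through its oxygen, in the phenoxy member, and a formyl group, bound through its carbon, in the formyl member. On the left-hand side of each reaction stands a cyclobutenone, a four-membered carbon ring that bears a ketone oxygen and a methoxy group. Its atoms run from C8, the ketone carbon, to C7, then across the ring double bond to C2, then to C4, which carries the methoxy group, and back to C8. On the right-hand side stands an open chain, a vinylketene, with the methoxy group on its end carbon C4 and the ketene unit at C7 and C8. In both reactions C8-C4 breaks, which opens the ring; C7-C2 drops to a single bond; C2-C4 rises to a double bond; and C8-C7 rises to a double bond. On both sides the changed group sits directly on C7, an atom whose bonds change: on the left-hand side C7 is a ring atom bonded to C8 and C2, and on the right-hand side it is the ketene carbon bonded to C2.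

A difference of 1.0 kcal/mol or less is too close to call; above that, the lower reaction energy is the more negative or less positive one; the structures of reactants and products were optimised once, at B3LYP-D3(BJ)/def2-SVP, and their harmonic frequencies come from that level too; for both members the reaction energy is taken between the reactant and the product, each at its lowest located minimum, right-hand side less left-hand side; only the kind of energy changes; level and medium stay B3LYP-D3(BJ)/def2-SVP and the gas phase; free energy is meant at 298.15 K, with each molecule as an ideal gas at 1 atm.

Taken in electronic energy, the reaction energy is 2.3 kcal/mol in the phenoxy member's case and -19.8 kcal/mol in the formyl member's; the difference comes to 22.1 kcal/mol, and the lower value belongs to the formyl member.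

The phenoxy member has a reaction energy of 0.2 kcal/mol in free energy, the formyl member one of -21.2 kcal/mol: a difference of 21.4 kcal/mol, and the formyl member lies lower.

The formyl member's reaction energy less the phenoxy member's equals the energy of an exchange on paper, in which the formyl member's reaction runs forwards and the phenoxy member's backwards.

The phenoxy member's reaction energy shifts by -2.1 kcal/mol between electronic energy and free energy; the formyl member's shifts by -1.4 kcal/mol; that takes the difference from -22.1 kcal/mol to -21.4 kcal/mol: a change of 0.7 kcal/mol.

Within the class (275 counted pairs from 256 reactions), signs aside, the median is 2.0 kcal/mol for a reaction energy's shift and 0.5 kcal/mol for a difference's change, and 1.0 kcal/mol bounds the change in eight pairs out of ten; of 198 pairs with a lower member in electronic energy, that member is still the lower in free energy in 188, the other one in none, and the call is too close in 10; this pair was itself counted.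

Given a further pair from this class, estimate the difference in free energy by the one in electronic energy; eight times out of ten the two lie within 1.0 kcal/mol; in 188 of the 198 ranked pairs the lower member stays the same; for a single reaction energy the median shift is 2.0 kcal/mol, two times the difference's 0.5 kcal/mol or more; what is measured is the change of the kind of energy, not the error of the harmonic treatment.

This pair: a change of 0.7 kcal/mol in the difference, within the 1.0 kcal/mol that covers eight pairs in ten; and the formyl member keeps the lower reaction energy from electronic energy to free energy.

How often such an estimate holds was counted on some computed cases of the class; for further cases it may hold less often.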